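Which bonds have to be made, and which broken, in `C/[N+:2]([CH2-:7])=[CH:1]/C#N.CO/[CH:9]=[CH:3]/C>>CO[C@@H:9]1[C@H:1](C#N)[N:2](C)[CH2:7][C@H:3]1C`? The step drawn here, read from left to right, is a 1,3-dipolar cycloaddition of an azomethine ylide to an alkene.

C1-C9 forms, and C7-C3 forms. No bond breaks. C9-C3 and C1-N2 each drop to a single bond.

What does the ylide bring to the reacting atoms? In `C/[N+:2]([CH2-:7])=[CH:1]/C#N`, N2 is the middle atom: it carries a methyl group and a formal positive charge, and it is doubly bonded to C1. C1 bears the cyano group and one hydrogen. C7 is a methylene end with the formal negative charge.

What does the alkene bring? In `CO/[CH:9]=[CH:3]/C`, C9 bears the methoxy group and one hydrogen, and C3 bears a methyl group and one hydrogen. The transition state of this step is endo, with the methyl group on C3 as the reference group.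

What is drawn on the right? The product `CO[C@H:9]1[C@H:3](C)[CH2:7][N:2](C)[C@H:1]1C#N` is a five-membered ring containing one nitrogen atom, and it has no formal charges. Three of its carbons, C9, C1 and C3, are drawn as stereocentres.

Barriers are heights above the separated molecules; the geometries are those optimised in the gas phase, and a solvent model enters by single-point energies on them; all barriers rest on electronic energies from B3LYP-D3(BJ)/def2-SVP. In the gas phase this step's barrier is 2.0 kcal/mol; in a conductor-like polarizable continuum model of toluene it is 3.2 kcal/mol; the shift with the change of medium is +1.2 kcal/mol. Taking the 112 counted steps of the class together, this change of medium moves the barrier by +1.3 kcal/mol in the median; +1.0 kcal/mol to +1.9 kcal/mol covers eight of ten steps; this step, itself counted, lies within that span. For a further step that belongs to this class, the barrier in the conductor-like model of toluene is estimated as the one in the gas phase plus 1.3 kcal/mol, plus or minus 0.6 kcal/mol, the farthest that the span runs from its median; the margin speaks of the shift alone and leaves open whether the continuum model is right. Carried out on this step, the rule gives 2.0 kcal/mol plus 1.3 kcal/mol, that is 3.3 kcal/mol; the calculation in the conductor-like model of toluene gives 3.2 kcal/mol; the gap, 0.1 kcal/mol, lies inside the margin; had nothing been added, 1.2 kcal/mol would lie between the two.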